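The drawing sets a carbon bearing two chlorines beside a terminal alkyne with a dimethylamide group on one end: `[Cl:4][C:9][Cl:7].CN(C)C(=O)[C:1]#[CH:6]>>CN(C)C(=O)[C:1]1=[CH:6][C@:9]1([Cl:4])[Cl:7]`. The step drawn here, read from left to right, is an addition of a singlet carbene to an alkyne (a cyclopropene forms).

The carbene partner, `[Cl:4][C:9][Cl:7]`, is three atoms long, with C9 in the middle and Cl4 and Cl7 on it. As drawn, C9 carries two bonds, and it has no hydrogen and no carbon neighbour. The alkyne partner, `[CH:6]#[C:1]C(=O)N(C)C`, has its triple bond between C1 and C6, and its two ends differ. C6 is the open end and bears one hydrogen. C1 bears the carbonyl carbon of the amide, so a carbonyl group stands right next to a reacting atom. The nitrogen, with its two methyl groups, sits on that carbonyl carbon. Neither partner carries a formal charge.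

The three reacting carbons are C9 from the one partner and C1 and C6 from the other. Two bonds form, and C9 is an end of each. C9-C6 is a new bond to the end of the alkyne that bears hydrogen. C9-C1 is a new bond to the end that bears the amide. C6-C1 drops to a double bond. As drawn, no bond breaks and nothing leaves: every heavy atom of the two partners ends up in one molecule. The carbonyl group, the nitrogen and the methyl groups take part in none of these bond changes.

What is new in the product, `CN(C)C(=O)[C:1]1=[CH:6][C:9]1([Cl:4])[Cl:7]`, is a ring of three carbons, C1, C6 and C9, with the double bond inside the ring. C9 now bears four bonds: two ring bonds, one to Cl4 and one to Cl7.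

Barriers from the complex of the two partners, in electronic energy, in the gas phase, on geometries optimised at B3LYP-D3(BJ)/def2-SVP. Counted from the separated molecules this step's barrier at M06-2X/def2-TZVP is 0.7 kcal/mol: the two first bind to a complex 3.9 kcal/mol below them, and it is from that complex that the climb to the saddle point starts; so the barriers here count from it. 4.6 kcal/mol at M06-2X/def2-TZVP, 5.1 kcal/mol at ωB97M-V/def2-TZVP: this step's barrier moves by +0.5 kcal/mol between the two. That move has a median of +0.9 kcal/mol in its class (111 steps computed alike) and runs from +0.4 kcal/mol to +1.6 kcal/mol in eight of ten: this step lies inside that span. What to allow for on a next step of this class computed alike: 0.7 kcal/mol around the barrier at M06-2X/def2-TZVP with the class's median added, as in eight of ten or more of these steps. For this step the sum is 5.5 kcal/mol and the barrier at ωB97M-V/def2-TZVP 5.1 kcal/mol: 0.4 kcal/mol apart, within the allowance; with nothing added the two barriers lie 0.5 kcal/mol apart; this step is one of the 111 steps counted.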